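Picture yourself handed only the drawing `N/[CH:3]=[CH:8]\[CH2:1][C:5](=[O:4])[C:2](=O)O>>[O+:4]#[C-:5].N[CH:3]([C:2](=O)O)[CH:8]=[CH2:1]` and asked what happens. The forecaster thought at once of carbon monoxide leaving while the carboxyl carbon shifts to the other end of the allyl unit. Keep that picture in mind while you read the structures yourself.

What can you read off the drawing? In the reactant `N/[CH:3]=[CH:8]\[CH2:1][C:5](=[O:4])[C:2](=O)O` the ketone carbon C5 carries O4 and is bonded to the methylene carbon C1 and to the carboxyl carbon C2. C1 is bonded to C8, and C8 is doubly bonded to C3, the carbon that bears the amino group. On the product side stand `[O+:4]#[C-:5]` and `N[CH:3]([C:2](=O)O)[CH:8]=[CH2:1]`. Between the two drawings C2-C5 breaks. C1-C5 breaks too. C2-C3 forms. The double bond C3-C8 drops to a single bond, C1-C8 rises to a double bond, and C5-O4 rises to a triple bond. The reacting atoms C2, C5, C1, C8 and C3 make a ring of five atoms at the saddle point.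

How did the forecaster get to its guesses? The forecaster reasoned that the amino group would push electron density into the double bond and that the carboxyl carbon would be electrophilic, so, mistaking C3 for the nucleophilic carbon, which in this enamine is C8, it thought that the new bond should have a push-pull character. It reasoned that this should help. The forecaster argued, however, that two carbon-carbon single bonds would have to give at once, and it thought that the gain from making carbon monoxide would arrive too late to pay for them. On the lengths, the forecaster pictured C1-C5 stretched beyond a normal single bond yet still holding. It expected the new bond from C2 to remain long, since it thought that C2 would still be partly held by C5. With bond making and bond breaking both partial, the forecaster concluded that the transition state would be central.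

Now the geometry. The calculation gives C2-C3 at 1.94 Å and C2-C5 at 1.93 Å and C1-C5 at 2.04 Å at the transition state. You need one convention for the next numbers: the bond orders are of Wiberg's kind, in the IAO basis and the charges are IAO charges, at B3LYP-D3(BJ)/def2-SVP on the data set's geometries. How far has each bond come? On that, C2-C3 has made 50% of its change in bond order at the transition state, C2-C5 has made 45% of its change in bond order, and C1-C5 has made 56% of its change in bond order. For the set as a whole, the three forming and breaking bonds have made 50% of their change in bond order on average. Look also at the two bonds of the allyl unit, for which the calculation gives a bond order of 1.29 for C3-C8 and a bond order of 1.43 for C1-C8.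

How high is the saddle point? A word on conventions: what follows is electronic energy at B3LYP-D3/TZVP in the gas phase wherever nothing else is named, with each barrier counted from the reactant as the data set optimised it on its own. The energies are the RGD1 data set's own, at B3LYP-D3/TZVP; the set assigned the saddle point to this reaction with a trained classifier and reports no path followed from it at a DFT level; bond orders and charges are ours, at B3LYP-D3(BJ)/def2-SVP on the data set's geometries. The calculation gives a barrier of 57.2 kcal/mol in electronic energy at B3LYP-D3/TZVP in the gas phase (above the reactant as the data set optimised it on its own). For the two sides it gives a reaction energy of 11.5 kcal/mol in electronic energy at B3LYP-D3/TZVP in the gas phase (between the molecules of the two sides, each as the data set optimised it on its own). For the way back it gives a reverse barrier of 45.7 kcal/mol in electronic energy at B3LYP-D3/TZVP in the gas phase (above the separate products, each as the data set optimised it on its own).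

Now take the guesses one by one. On the height: the blind forecast of 52.0 kcal/mol for the barrier in electronic energy at B3LYP-D3/TZVP in the gas phase (above the reactant as the data set optimised it on its own) came out 5.2 kcal/mol too low. On the new bond: the blind forecast of 2.15 Å for C2-C3 at the transition state came out 0.21 Å too long. On the bond from the methylene carbon to the departing carbon: the forecast of 2.10 Å for C1-C5 came out 0.06 Å too long, which counts as a hit. On the look of the saddle point: the blind forecast that the transition state would be central holds: the saddle point is central.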